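In `C1C[N+:1]([O-:2])=[CH:5]C1.C[C:6](C)=[CH:3]C(F)F>>C[C:6]1(C)[O:2][N:1]2CCC[C@H:5]2[C@H:3]1C(F)F` two bonds have to be made, C5-C3 and O2-C6. No bond breaks outright as drawn: C5-N1 drops to a single bond, C3-C6 drops to a single bond, and the new ring of five atoms holds O2, N1, C5, C3 and C6. That drawing is the difluoromethyl member, with `[O-:2][N+:1]1=[CH:5]CCC1` as the dipole and `C[C:6](C)=[CH:3]C(F)F` as the alkene. The trifluoroacetyl member keeps the same dipole and brings `C[C:6](C)=[CH:3]C(=O)C(F)(F)F` as its alkene. One group differs, the one on C3. C3 is itself a reacting atom: C5-C3 closes there, and the group stands directly on that carbon. The other alkene carbon, C6, carries two methyl groups in both members.

As a chemist planning this pair, I want three things answered. What does the change of group do to the barrier? How far has each new bond come at the transition state in each member? Where does the charge sit on the four atoms that take up a new bond?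

On energies, unless the sentence names something else, read every energy as electronic energy at ωB97M-V/def2-TZVP on geometries from B3LYP-D3(BJ)/def2-SVP in the gas phase and every barrier as measured from the complex of the two partners. From the difluoromethyl member to the trifluoroacetyl member the barrier in electronic energy above the complex of the two partners at ωB97M-V/def2-TZVP//B3LYP-D3(BJ)/def2-SVP in the gas phase goes down by 9.1 kcal/mol, from 20.5 kcal/mol to 11.4 kcal/mol.

Both transition states are endo, and the trifluoroacetyl one is s-cis at its carbonyl group. For the bonds and charges, by bond order is meant the Wiberg bond order in the IAO basis, by charge the IAO charge, at B3LYP-D3(BJ)/def2-SVP. The group sits on C3. The next bond to ask about is C5-C3. How far has it come? The share of its change in bond order that C5-C3 has made at the transition state of the trifluoroacetyl member, 29%, is smaller than that at the transition state of the difluoromethyl member, 42%. Now the other new bond, O2-C6, at the C6 end of the alkene. The share of its change in bond order that O2-C6 has made at the transition state of the trifluoroacetyl member, 65%, is larger than that at the transition state of the difluoromethyl member, 42%. Member by member, O2-C6 and C5-C3 are about equally far along at the transition state of the difluoromethyl member, while O2-C6 is further along than C5-C3 at the transition state of the trifluoroacetyl member. And where on the path does each saddle point stand? The transition state is central in both members.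

Charges come next, atom by atom. At the two carbons of C5-C3, the charge on C5 at the transition state of the trifluoroacetyl member, 0.02 e, is more positive than that at the transition state of the difluoromethyl member, -0.02 e, and the charge on C3 at the transition state of the difluoromethyl member, -0.25 e, is more positive than that at the transition state of the trifluoroacetyl member, -0.31 e. At the two atoms of O2-C6, the charge on O2 at the transition state of the trifluoroacetyl member, -0.36 e, is more positive than that at the transition state of the difluoromethyl member, -0.43 e, and the charge on C6 at the transition state of the trifluoroacetyl member, 0.20 e, is more positive than that at the transition state of the difluoromethyl member, 0.12 e.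

Where does the step end, once both bonds are made? The reaction energy in electronic energy between the minima at the two ends of the path at ωB97M-V/def2-TZVP//B3LYP-D3(BJ)/def2-SVP in the gas phase for the difluoromethyl member, -20.0 kcal/mol, is lower than that for the trifluoroacetyl member, -18.3 kcal/mol.

Does the share of its change in bond order that C5-C3 has made go along with the barrier in this pair?

In this pair the lower barrier in electronic energy above the complex of the two partners at ωB97M-V/def2-TZVP//B3LYP-D3(BJ)/def2-SVP in the gas phase goes with the smaller share of its change in bond order that C5-C3 has made at the transition state.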